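A student asks: how do these two molecules join, and what does it cost?

Let us sharpen that: at the transition state, which new bond has come further, the carbon-carbon bond or the carbon-oxygen bond? Begin with the drawing: `c1ccc2c(c1)n(cc2[C@@H](C[CH:2]=[CH2:9])Nc1ccc(cc1)OC)C(=O)OCC.c1(ccc([C:4]#[N+:1][O-:6])cc1)F>>c1cc2c(n(cc2[C@@H](C[C@@H:2]2[O:6][N:1]=[C:4](c3ccc(F)cc3)[CH2:9]2)Nc2ccc(cc2)OC)C(OCC)=O)cc1`

The reaction is a cycloaddition of a nitrile oxide to a terminal alkene.

Now read the labels. In the substrate, C2 and C9 are the alkene carbons. C9 is the terminal methylene carbon, and C2 carries a methylene group joined to the stereocentre, which bears the amine nitrogen and the indole ring. In the fluorophenyl nitrile oxide, C4 carries the fluorophenyl ring and is triply bonded to N1. N1 bears a formal positive charge and is bonded to O6, which bears a formal negative charge.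

Comparing the two sides of the drawing, C9-C4 forms and C2-O6 forms. C9-C2 turns into a single bond. C4-N1 is triple in the reactant and double in the product. The product holds a new five-membered ring, with nitrogen and oxygen as neighbours.

That leaves several open questions. How long are the new bonds at the transition state? How much bonding do the old ones keep there? Which partner gives electrons? How high is the barrier, and where does the step finish?

GFN2-xTB yielded the Wiberg bond orders and the charges. Structures and energies stem from OrbMol v2, a neural network potential. The potential was fitted to ωB97M-V with def2-TZVPD. Geometries and energies both include a correction from a small network trained on like steps at the potential's target DFT level.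

Take the transition state. The optimised structure has C9-C4 of length 2.21 Å and C2-O6 at 2.31 Å at the saddle point. Set beside that picture stands C9-C4 measuring 1.50 Å at the path's product end, with a C2-O6 separation of 1.45 Å at the path's end. At the transition state, the two new bonds carry a C9-C4 bond order of 0.25 at the transition state and a C2-O6 bond order of 0.17. Beside these stand a C9-C2 bond order of 1.71, a C4-N1 bond order of 2.06 and an N1-O6 bond order of 1.38.

And the electrons? The substrate has given up electron density at the transition state, and the fluorophenyl nitrile oxide has taken up electron density at the saddle point.

Now for the cost you asked about. The measure is gas-phase electronic energy, from the separated molecules. For this step the calculation returns an activation barrier of 8.2 kcal/mol. And where does the step finish? The two sides are separated by a -56.8 kcal/mol reaction energy, between the separated, relaxed molecules of both sides. The path began from a single starting conformer.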